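How high is the barrier when these two molecules join into a four-membered ring, and what does the transition state look like?

Let us begin where the forecaster began. On seeing the structures, the forecaster thought of a formal two-plus-two cycloaddition of a ketene with an aldehyde, passing through a single transition state. Partner A is `O=[C:8]=[CH:1]Cl`, which bears C1 and C8, and partner B is `[O:5]=[CH:6]c1cccs1`, which bears O5 and C6. The drawn product carries a four-membered ring. Two bonds form, C1-C6 and C8-O5, while C1-C8 and C6-O5 each drop to a single bond.

The forecaster reasoned that the central ketene carbon C8 should be strongly electrophilic and that the aldehyde oxygen O5 should be the nucleophilic end of its carbonyl. It concluded that the C8-O5 interaction would develop first. The forecaster argued that the chlorine on C1 would favour this attack at C8 and leave the second bond for later. C8-O5 was expected to be fairly short at the saddle point, and C1-C6 was expected to be still long. With one bond close and the other distant, the forecaster judged the transition state to be central overall. For the energy, it reasoned that a thermal reaction without a catalyst would not be fast. The forecaster thought that the thienyl ring on C6 would lower the barrier relative to a plain aliphatic aldehyde, and it guessed a figure for the barrier from these two thoughts.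

Now we can go through the calculation one question at a time, starting with the shape of the path. The path runs in one stage. At the saddle point the optimised structure has C1-C6 at 2.58 Å at the transition state. The forecast of 2.35 Å for C1-C6 came out 0.23 Å too short. The other forming bond stands at C8-O5 at 1.63 Å. The forecast of 1.80 Å for C8-O5 came out 0.17 Å too long. For comparison, the path ends with C1-C6 at 1.56 Å at the product end of the path and C8-O5 at 1.37 Å.

Lengths alone give only part of the picture, so we need a second measure: bond orders are Wiberg bond orders in the IAO basis, at B3LYP-D3(BJ)/def2-SVP. The saddle point has a bond order of 0.18 for C1-C6 at the transition state and a bond order of 0.58 for C8-O5. The other two changing bonds stand at a bond order of 1.38 for C1-C8 and a bond order of 1.29 for C6-O5. C1-C6 has covered 19% of the way to its product bond order, and C8-O5 has covered 55% of the way to its product bond order. The two forming bonds have made 37% of their change in bond order on average. The blind forecast that the transition state would be central does not hold: the saddle point is early.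

That leaves the energy. Energies are given in electronic energy at ωB97M-V/def2-TZVP//B3LYP-D3(BJ)/def2-SVP in the gas phase, unless something else is named, and a barrier is counted from the separated molecules. Bringing the partners into their saddle-point shapes takes an electronic distortion energy of partner A of 22.9 kcal/mol at B3LYP-D3(BJ)/def2-SVP in the gas phase and an electronic distortion energy of partner B of 7.4 kcal/mol at B3LYP-D3(BJ)/def2-SVP in the gas phase. Their contact there brings an electronic interaction energy of -19.0 kcal/mol between the two distorted partners at the transition state at B3LYP-D3(BJ)/def2-SVP in the gas phase. Across the whole step the calculation has a -32.5 kcal/mol reaction energy in electronic energy between the separate, relaxed molecules of the two sides at ωB97M-V/def2-TZVP//B3LYP-D3(BJ)/def2-SVP in the gas phase. For the climb itself, in the calculation, keeping the structures of the saddle point and of the minima on both sides as B3LYP-D3(BJ)/def2-SVP gave them, the barrier in electronic energy above the separated molecules in the gas phase is 11.4 kcal/mol at B3LYP-D3(BJ)/def2-SVP, 16.3 kcal/mol at B3LYP/6-31G(d), 14.7 kcal/mol at B3LYP-D3(BJ)/def2-TZVP, 18.5 kcal/mol at M06-2X/def2-TZVP and 19.0 kcal/mol at ωB97M-V/def2-TZVP. The blind forecast of 26.0 kcal/mol for the barrier in electronic energy above the separated molecules at ωB97M-V/def2-TZVP//B3LYP-D3(BJ)/def2-SVP in the gas phase came out 7.0 kcal/mol too high.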